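How far apart are the four ways in which a thioketone can add across a bromofuran?

The furan is `Br[c:8]1[cH:1][cH:4]o[cH:9]1` and the thioketone is `C[C:3](c1ncco1)=[S:5]`. The furan ring has five atoms, four carbons and an oxygen. Bromine stands on C8, whose ring neighbours are C1 and C9, and C4 and C9 are the two carbons bonded to the ring oxygen. In the thioketone, C3 carries a methyl group, an oxazole ring and the double bond to S5.

Two new bonds have to form, one from C3 and one from S5, and both go to the carbons beside the furan oxygen. That can happen two ways round. In the first, drawn as `Br[c:8]1[cH:1][cH:4]o[cH:9]1.C[C:3](c1ncco1)=[S:5]>>C[C@@:3]1(c2ncco2)[C@H:9]2O[C@H:4]([CH:1]=[C:8]2Br)[S:5]1`, C9-C3 forms and C4-S5 forms. In the second, drawn as `Br[c:8]1[cH:1][cH:4]o[cH:9]1.C[C:3](c1ncco1)=[S:5]>>C[C@@:3]1(c2ncco2)[C@@H:4]2O[C@@H:9]([C:8](Br)=[CH:1]2)[S:5]1`, C4-C3 forms and C9-S5 forms. In the same step, C3-S5 drops to a single bond, C9-C8 and C1-C4 drop to single bonds, and C8-C1 rises to a double bond.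

Each way round then splits again into an endo and an exo path, with the same bonds and a different stereoisomer at the end. With sulfur on C4, the paths carry the name sulfur opposite inner substituent: endo leads to `C[C@:3]1(c2ncco2)[S:5][C@H:4]2[CH:1]=[C:8](Br)[C@@H:9]1O2` and exo to `C[C@:3]1(c2ncco2)[S:5][C@@H:4]2[CH:1]=[C:8](Br)[C@H:9]1O2`. With sulfur on C9, the bromine-bearing C8 is its neighbour and the name is sulfur near inner substituent: exo leads to `C[C@]1(c2ncco2)S[C@H]2O[C@@H]1C=C2Br` and endo to `C[C@]1(c2ncco2)S[C@@H]2O[C@H]1C=C2Br`. On all four paths the reacting atoms form a ring of six atoms at the transition state.

That leaves three things open for anyone planning this reaction. Does the side the sulfur takes show up in the barrier? Does endo against exo show up there? And do the two new bonds grow in step?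

Start with the transition states themselves. The charges are IAO charges and the bond orders are of Wiberg's kind, in the IAO basis, at B3LYP-D3(BJ)/def2-SVP. Taking the endo path with sulfur on C4, the two forming bonds have made 48% of their change in bond order on average at the transition state of the endo sulfur opposite inner substituent path. For its exo partner, the two forming bonds have made 49% of their change in bond order on average at the transition state of the exo sulfur opposite inner substituent path. With sulfur on C9, the two forming bonds have made 49% of their change in bond order on average at the transition state of the exo sulfur near inner substituent path, and the two forming bonds have made 49% of their change in bond order on average at the transition state of the endo sulfur near inner substituent path.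

The balance between the two new bonds is the next thing to look at. The endo path with sulfur on C4 shows a synchronicity of 0.98 at the transition state of the endo sulfur opposite inner substituent path, and its exo partner shows a synchronicity of 0.98 at the transition state of the exo sulfur opposite inner substituent path. The two paths with sulfur on C9 show a synchronicity of 0.93 at the transition state of the exo sulfur near inner substituent path and a synchronicity of 0.92 at the transition state of the endo sulfur near inner substituent path.

Now the height of these saddle points. For that, unless something else is named, barriers are counted from the separated molecules and given in electronic energy, in the gas phase, at ωB97M-V/def2-TZVP//B3LYP-D3(BJ)/def2-SVP. In rising order of the barrier in electronic energy above the separated molecules at ωB97M-V/def2-TZVP//B3LYP-D3(BJ)/def2-SVP in the gas phase: the endo sulfur opposite inner substituent path, 9.3 kcal/mol, and the endo sulfur near inner substituent path, 9.5 kcal/mol, and the exo sulfur near inner substituent path, 10.2 kcal/mol, and the exo sulfur opposite inner substituent path, 10.3 kcal/mol, about the same. For the two endo paths, the barrier in electronic energy above the separated molecules at ωB97M-V/def2-TZVP//B3LYP-D3(BJ)/def2-SVP in the gas phase of the endo sulfur opposite inner substituent path and that of the endo sulfur near inner substituent path lie 0.2 kcal/mol apart, which counts as about the same. The endo sulfur opposite inner substituent path and the endo sulfur near inner substituent path lie too close to name a winner. Setting endo against exo with sulfur on C4, the barrier in electronic energy above the separated molecules at ωB97M-V/def2-TZVP//B3LYP-D3(BJ)/def2-SVP in the gas phase of the exo sulfur opposite inner substituent path and that of the endo sulfur opposite inner substituent path lie 0.9 kcal/mol apart, which counts as about the same. Across both forks at once, the barrier in electronic energy above the separated molecules at ωB97M-V/def2-TZVP//B3LYP-D3(BJ)/def2-SVP in the gas phase of the endo sulfur opposite inner substituent path and that of the exo sulfur near inner substituent path lie 0.9 kcal/mol apart, which counts as about the same. All four paths span a range of 0.9 kcal/mol between the lowest and the highest value of the barrier in electronic energy above the separated molecules at ωB97M-V/def2-TZVP//B3LYP-D3(BJ)/def2-SVP in the gas phase in the series.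

What about the saddle points as structures? The transition state is central in all four paths. With sulfur on C4, C4-S5 and C9-C3 are about equally far along at the transition state of the endo sulfur opposite inner substituent path, and C4-S5 and C9-C3 are about equally far along at the transition state of the exo sulfur opposite inner substituent path.

Next, the charges on the two thioketone atoms that are bonding to the furan, taken on the two endo paths. The path with sulfur on C4 shows C3 with a charge of -0.11 e at the transition state of the endo sulfur opposite inner substituent path and S5 with a charge of -0.07 e. The path with sulfur on C9 shows C3 with a charge of -0.12 e at the transition state of the endo sulfur near inner substituent path and S5 with a charge of -0.04 e.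

Last, the four products. The endo product with sulfur on C4 comes with a reaction energy of -13.5 kcal/mol in electronic energy between the separate, relaxed molecules of the two sides at ωB97M-V/def2-TZVP//B3LYP-D3(BJ)/def2-SVP in the gas phase on the endo sulfur opposite inner substituent path. Its exo partner comes with a reaction energy of -13.0 kcal/mol in electronic energy between the separate, relaxed molecules of the two sides at ωB97M-V/def2-TZVP//B3LYP-D3(BJ)/def2-SVP in the gas phase on the exo sulfur opposite inner substituent path. The exo product with sulfur on C9 comes with a reaction energy of -13.2 kcal/mol in electronic energy between the separate, relaxed molecules of the two sides at ωB97M-V/def2-TZVP//B3LYP-D3(BJ)/def2-SVP in the gas phase on the exo sulfur near inner substituent path. Its endo partner comes with a reaction energy of -14.2 kcal/mol in electronic energy between the separate, relaxed molecules of the two sides at ωB97M-V/def2-TZVP//B3LYP-D3(BJ)/def2-SVP in the gas phase on the endo sulfur near inner substituent path.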